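`COC[C:8](=[O:3])[N:7](C)[SiH:4](C)C>>COC/[C:8]([O:3][SiH:4](C)C)=[N:7]\C`

`C[N:7]([CH:8]=[O:3])[SiH:4](C)C>>C/[N:7]=[CH:8]/[O:3][SiH:4](C)C`

Read from left to right, both reactions drawn here are of one class: each is a 1,3-shift of a silyl group from nitrogen to oxygen.

The single change between the two structures lies on C8: the methoxymethyl member carries a methoxymethyl group there, and the hydrogen member carries a hydrogen atom. Everything else in the two reactants is drawn alike. Each reactant is an amide whose nitrogen, N7, bears a methyl group and a dimethylsilyl group and is bonded to the carbonyl carbon C8, with O3 as the carbonyl oxygen. The silicon atom, Si4, holds one hydrogen and two methyl groups.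

In both reactions the bond Si4-O3 forms and the bond Si4-N7 breaks. As drawn, N7-C8 rises to a double bond and C8-O3 drops to a single bond. C8 takes part in neither the bond that forms nor the bond that breaks, but it is bonded directly to N7 and O3, the two atoms that exchange their bond to Si4. The varied group therefore stands on the central atom of the three-atom unit N7, C8, O3, one bond from each of these atoms. In the methoxymethyl member it is attached through its methylene carbon, and no bond within it is drawn to change.

Each product is a silyl imidate, with the methyl group still on N7 and the varied group still on C8.

Either member's barrier starts from the reactant at its lowest located minimum; no lower barrier is named where the two lie within 1.0 kcal/mol; the energies at both levels rest on the geometries optimised at B3LYP-D3(BJ)/def2-SVP; all barriers here are electronic energies in the gas phase.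

At M06-2X/def2-TZVP one finds a barrier of 17.5 kcal/mol for the methoxymethyl member and of 19.0 kcal/mol for the hydrogen member: the methoxymethyl member has the lower barrier, by 1.5 kcal/mol.

The barriers at ωB97M-V/def2-TZVP are 15.7 kcal/mol for the methoxymethyl member and 17.6 kcal/mol for the hydrogen member, a gap of 1.9 kcal/mol with the methoxymethyl member as the lower.

The methoxymethyl member's barrier moves by -1.8 kcal/mol from M06-2X/def2-TZVP to ωB97M-V/def2-TZVP, the hydrogen member's by -1.4 kcal/mol; the gap, the hydrogen member's barrier less the methoxymethyl member's, goes from +1.5 kcal/mol to +1.9 kcal/mol: a move of 0.4 kcal/mol.

Across 244 counted pairs of 171 reactions in this class, barriers move by 1.3 kcal/mol in the median, gaps by 0.3 kcal/mol, each taken without its sign; in eight of ten pairs the gap moves by 0.7 kcal/mol at most; among the 154 pairs with a called gap at M06-2X/def2-TZVP the order is the same at ωB97M-V/def2-TZVP for 135, the other way round for none and too close to call for 19; this pair is one of those counted.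

As for a further pair of this class, carry the gap over from M06-2X/def2-TZVP to ωB97M-V/def2-TZVP unchanged and allow 0.7 kcal/mol, which covers eight cases of ten; against a gap's 0.3 kcal/mol, a barrier's own median move is 1.3 kcal/mol: twice as much or more; what is counted is what the change of level does to a pair's gap, not the error of either level.

For this pair the gap's move is 0.4 kcal/mol: within the 0.7 kcal/mol that covers eight cases of ten; the order of the two holds, with the methoxymethyl member the lower at M06-2X/def2-TZVP as at ωB97M-V/def2-TZVP.

How often such an estimate holds was counted on some computed cases of the class; for further cases it may hold less often.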